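`CC(C)[N+:3]([BH3-:6])=[C:9](C)C`

Take the bonds to be made and broken, H6-C9 and B6-H6, straight from the drawing: `CC(C)[N+:3]([BH3-:6])=[C:9](C)C>>CC(C)[N:3]([BH2:6])[CH:9](C)C`. As drawn, from left to right, this step is a hydride shift from boron to carbon in the Lewis adduct of a borane and an imine. The step starts from the Lewis adduct of the borane and the imine, and the B-N bond stays; the saddle point and the path are computed here for that adduct alone, in the gas phase. On the left stands `[BH3-:6][N+:3](=[C:9](C)C)C(C)C`. Its boron, B6, carries three hydrogens, H6 among them, and a formal minus charge. B6 is bonded to N3, which carries a formal plus charge, an isopropyl group and a double bond to C9. C9 bears two methyl groups and no hydrogen. On the right stands `[BH2:6][N:3](C(C)C)[CH:9](C)C`, a molecule drawn with no formal charges. Its boron carries two hydrogens and is bonded to N3. The new bond H6-C9 gives C9 a hydrogen beside its two methyl groups, and B6-H6 is gone. C9-N3 drops to a single bond. With H6 in place, C9 is the central carbon of a second isopropyl group on N3. Each reaction energy is taken between the reactant and the product, each at its lowest located minimum; one set of geometries, optimised at B3LYP-D3(BJ)/def2-SVP, serves both levels; electronic energies in the gas phase are used throughout. This step's reaction energy reads -23.5 kcal/mol at B3LYP-D3(BJ)/def2-SVP and -22.2 kcal/mol at B3LYP-D3(BJ)/def2-TZVP: a shift of +1.3 kcal/mol. In this class, with 90 steps counted, the same change of level shifts the reaction energy by +1.3 kcal/mol in the median, by +0.9 kcal/mol to +1.6 kcal/mol in eight of ten; among those counted, this step lies inside that span. On a further step of the class, the estimate of the reaction energy at B3LYP-D3(BJ)/def2-TZVP is the value at B3LYP-D3(BJ)/def2-SVP plus 1.3 kcal/mol, allowing 0.4 kcal/mol, as far as that span reaches from the median; the margin is on the shift between the two levels alone, not on how accurate either level is. Worked on this step, -23.5 kcal/mol plus 1.3 kcal/mol makes -22.2 kcal/mol: the value at B3LYP-D3(BJ)/def2-TZVP, to the tenth.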